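Here is the step as drawn: `CCOC(=O)[C:7](=[O:1])[CH:5]=[C:4]=[O:2].FC(F)(F)[CH:3]=[O:8]>>CCOC(=O)[C:7]1=[CH:5][C:4](=[O:2])[O:8][C@H:3](C(F)(F)F)[O:1]1`. As drawn, from left to right, this step is a [4+2] cycloaddition of an alpha-oxoketene with a carbonyl compound to a 1,3-dioxin-4-one. Which bonds have to be made? O1-C3 forms and C4-O8 forms, two new bonds. Which have to be broken? Look closely and you find no atom leaving its partner; what you find is a new arrangement of the double bonds. C3-O8 drops to a single bond, O1-C7 drops to a single bond, and C5-C4 drops to a single bond, while C7-C5 rises to a double bond.

Now the molecules. What is the longer one on the left? It is an ethyl ester whose carbonyl carbon is attached to C7, a ketone carbon carrying O1. C7 is joined to C5, a carbon with one hydrogen, and C5 is double-bonded to C4, which is double-bonded to O2: that stretch is the ketene. And its partner? That is trifluoroacetaldehyde, where C3 carries a hydrogen, a trifluoromethyl group and the double bond to O8.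

What do you find on the right? A single molecule, built on a six-membered ring of four carbons and two oxygens. Look at C3: you see O1 and O8 on it, along with its hydrogen and its trifluoromethyl group, and it is a stereocentre, drawn with one definite configuration. C4 is a carbonyl carbon bearing O2, and with O8 it makes up a cyclic ester. At C7 you find O1 and the ethyl ester group, and C5 carries its hydrogen.

The energies are electronic, in the gas phase; the geometries come from B3LYP-D3(BJ)/def2-SVP and stay the same at both levels; reaction energies are differences between the separate, relaxed molecules of the two sides. From B3LYP/def2-SVP to B3LYP-D3(BJ)/def2-SVP this step's reaction energy goes from -26.6 kcal/mol to -31.8 kcal/mol: a shift of -5.2 kcal/mol. For this class (473 counted steps), the same change of level shifts the reaction energy by -6.1 kcal/mol in the median, by -7.6 kcal/mol to -4.3 kcal/mol in eight of ten; among those counted, this step lies inside that span. As to a further step of the class, take 6.1 kcal/mol off the value at B3LYP/def2-SVP, and the result estimates its reaction energy at B3LYP-D3(BJ)/def2-SVP, with a margin of 1.8 kcal/mol (how far the span above reaches from its median); such a margin covers the move from one level to the other and says nothing of the error left at the second. For this step the rule yields -26.6 kcal/mol less 6.1 kcal/mol, that is -32.7 kcal/mol; the calculation at B3LYP-D3(BJ)/def2-SVP has -31.8 kcal/mol, 0.9 kcal/mol away, inside the margin.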